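The cyclopropyl member is `C[C:5](C)=[N+:3](C1CC1)[B-:2](F)(F)[CH2:8][CH:9]=[CH2:6]>>C[C:5](C)([CH2:6][CH:9]=[CH2:8])[N:3](C1CC1)[B:2](F)F`, and the methyl member is `C[N+:3]([B-:2](F)(F)[CH2:8][CH:9]=[CH2:6])=[C:5](C)C>>C[N:3]([B:2](F)F)[C:5](C)(C)[CH2:6][CH:9]=[CH2:8]`. The pair shown is made of two reactions of a single class: each time, from left to right as drawn, a transfer of the allyl group from boron to the imine carbon within the adduct of an allylborane with an imine, over a ring of six, giving an aminoborane.

The single change between the two structures is the group on N3: a cyclopropyl ring in the cyclopropyl member, a methyl group in the methyl member. The left-hand side of each reaction is one molecule. Its N3 carries a positive charge, a double bond to C5 and a single bond to B2. C5 bears two methyl groups. B2 carries a negative charge, two fluorines and an allyl chain that runs from C8 through C9 to C6, with its double bond between C9 and C6. The right-hand side is also one molecule, and it has no formal charges. It has a new bond, C6-C5, and C8-B2 is lost. C9-C8 rises to a double bond. C6-C9 drops to a single bond, and N3-C5 drops to a single bond as well. The allyl chain now hangs from C5 by its former far end, with C8 as the free methylene end, and B2 has three bonds, to N3 and the two fluorines. The changed group sits on N3 on each side, on an atom whose bonds change.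

Two reaction energies within 1.0 kcal/mol of each other are too close to call; otherwise the more negative one is named as the lower; the same structures, those optimised in the gas phase, are used in both media; both reaction energies are defined alike: the difference between the reactant and the product, each at its lowest located minimum, with the left-hand side subtracted; only the medium changes; the reaction energies stay electronic and at B3LYP-D3(BJ)/def2-SVP. The cyclopropyl member's reaction energy in the gas phase amounts to -15.4 kcal/mol, the methyl member's to -13.4 kcal/mol; the difference comes to 2.0 kcal/mol, and the lower value belongs to the cyclopropyl member. Taken in a conductor-like polarizable continuum model of toluene, the reaction energy is -11.9 kcal/mol in the cyclopropyl member's case and -9.7 kcal/mol in the methyl member's; the two differ by 2.2 kcal/mol, with the cyclopropyl member the lower. Run the methyl member's reaction forwards and the cyclopropyl member's backwards, on paper: the energy of that exchange is the methyl member's reaction energy less the cyclopropyl member's. The cyclopropyl member's reaction energy shifts by +3.5 kcal/mol between the gas phase and the conductor-like model of toluene; the methyl member's shifts by +3.7 kcal/mol; the difference reads +2.0 kcal/mol in the gas phase and +2.2 kcal/mol in the conductor-like model of toluene and so changes by 0.2 kcal/mol. For 182 counted pairs from 134 reactions of the class, a reaction energy shifts by 3.0 kcal/mol in the median, a difference by 0.3 kcal/mol (sizes only); eight in ten differences change by 0.6 kcal/mol at most; for the 102 pairs that can be ranked in the gas phase, the ranking in the conductor-like model of toluene is the same in 95, reversed in none and too close to call in 7; this pair is one of the pairs counted for the class. For a pair of the class that was not counted, carry the difference in the gas phase over unchanged; eight times out of ten the difference in the conductor-like model of toluene lies within 0.6 kcal/mol of that; the lower member stays the lower in 95 of 102 pairs that can be ranked; single reaction energies are shifted at least twice as much, 3.0 kcal/mol against 0.3 kcal/mol in the median; the 0.6 kcal/mol reflects how the differences scatter, not how accurate the continuum model is. Held against that rule, this pair's difference changes by 0.2 kcal/mol, within the rule's 0.6 kcal/mol; the ranking is the same both times: the cyclopropyl member lies lower in the gas phase and in the conductor-like model of toluene.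

How often such an estimate holds was counted on some computed cases of the class; for further cases it may hold less often.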